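A: Start at the reactant end of the path, where the chain of atoms is still open. The reaction as drawn is `COC(=O)[C:4](/[CH:6]=[N:2]/C1CCC1)=[N+:7]=[N-:1]>>COC(=O)[c:4]1[cH:6][n:2](C2CCC2)[n:1][n:7]1`.

B: Walk me through the left side, atom by atom.

A: C4 carries the ester group and is bonded to C6, a carbon with one hydrogen. C6 is double-bonded to N2, and N2 carries the cyclobutyl ring. C4 is also double-bonded to N7, which bears the formal positive charge, and N7 is double-bonded to N1, the terminal atom, which bears the formal negative charge.

B: Now the right side.

A: There C4, C6, N2, N1 and N7 make up a five-membered ring of two carbons and three nitrogens. The ester group stays on C4 and the cyclobutyl ring stays on N2. As drawn, from left to right, this step is a ring closure of an alpha-diazoimine to a 1,2,3-triazole.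

B: Name the bonds that change.

A: N2-N1 forms, and that bond closes the ring. In the drawn ring, C6-C4 gains double-bond character, and N2-C6 and C4-N7 each drop to a single bond.

B: Then fix our terms.

A: Here by bond order is meant the Wiberg bond order in the IAO basis, by charge the IAO charge. For the energies, barriers are counted from the minimum at the reactant end of the path; unless something else is named they are given in electronic energy, in the gas phase, at B3LYP-D3(BJ)/def2-SVP.

B: Where do N2 and N1 stand to each other?

A: 1% into the stretch of the path in which the bonds change, the electronic energy at B3LYP-D3(BJ)/def2-SVP in the gas phase stands at 5.1 kcal/mol above the minimum at the reactant end of the path; N2-N1 is 2.66 Å long (bond order 0.11).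

B: Where does the transition state lie?

A: The transition state comes at 33% of the stretch of the path in which the bonds change.

B: How high does it stand?

A: The climb comes out as a 6.8 kcal/mol barrier in electronic energy above the minimum at the reactant end of the path at B3LYP-D3(BJ)/def2-SVP in the gas phase. The same climb comes out as a 9.2 kcal/mol barrier in electronic energy above the minimum at the reactant end of the path at ωB97M-V/def2-TZVP//B3LYP-D3(BJ)/def2-SVP in the gas phase.

B: How far has the bond change come at that saddle point?

A: Judged by how far the bond change has come at the transition state, 22% (under 40% early, over 60% late), the transition state is early; the per cent of the stretch says where it lies on the way, which is another measure.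

B: At which point of the stretch does N2-N1 reach half of its change?

A: N2-N1 reaches half of its change at 64% of the stretch of the path in which the bonds change. The path has a single stage.

B: And N2-N1 at the close of the stretch?

A: 100% into the stretch of the path in which the bonds change, the electronic energy at B3LYP-D3(BJ)/def2-SVP in the gas phase stands at 11.4 kcal/mol below the minimum at the reactant end of the path; N2-N1 is 1.42 Å long (bond order 1.16). At 100% of that stretch the path is not yet at its end: the energy there lies 5.8 kcal/mol above the minimum at the product end of the path. The step carries a reaction energy of -17.2 kcal/mol in electronic energy between the minima at the two ends of the path at B3LYP-D3(BJ)/def2-SVP in the gas phase.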